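Student: How high is the barrier of this step, and which of the numbers quoted for it counts as the barrier?

Tutor: Begin with the drawing: `C[Si](C)(C)[N:5]=[N+:8]=[N-:1].C/[CH:3]=[CH:7]\[N+](=O)[O-]>>C[Si](C)(C)[N:5]1[N:8]=[N:1][C@H:3](C)[C@@H:7]1[N+](=O)[O-]`. N5 carries the trimethylsilyl group, N8 is the middle nitrogen of the azide, and N1 is its terminal atom. On the alkene, C7 bears the nitro group and its neighbour C3 bears a methyl group, and these two groups stand cis. The bonds N5-C7 and N1-C3 form, and they close a ring of five atoms.

The step drawn here, read from left to right, is a 1,3-dipolar cycloaddition of an azide to an alkene.

From these structures one would expect the cost to lie in bending the azide and pyramidalizing C3 and C7 while the new bonds are still long. The forecaster reasoned that the nitro group on C7 should make C3 the electrophilic carbon, but it mistook N1 for the nucleophilic end, which in an azide is the substituted nitrogen, here N5. The forecaster thought the silyl group would add somewhat to the nucleophilic character it had assumed for N1. The forecaster concluded that this supposed matching would bring the barrier below that of an azide adding to a plain alkene. The forecaster expected a strongly favourable step from trading the carbon-carbon pi bond and one nitrogen-nitrogen pi bond for two new sigma bonds to carbon, and it thought the ring would bring no extra stabilization.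

There is one saddle point, and its height can be quoted in several ways. To fix the reference: unless something else is named, an energy here is an electronic energy at ωB97M-V/def2-TZVP on geometries from B3LYP-D3(BJ)/def2-SVP in the gas phase and a barrier is counted from the separated molecules. On that footing the calculation finds a 20.1 kcal/mol barrier at ωB97M-V/def2-TZVP//B3LYP-D3(BJ)/def2-SVP in the gas phase, in electronic energy, above the separated molecules. The blind forecast of 16.0 kcal/mol for the barrier in electronic energy above the separated molecules at ωB97M-V/def2-TZVP//B3LYP-D3(BJ)/def2-SVP in the gas phase was 4.1 kcal/mol too low.

Now the kinds of energy. Zero-point energy comes next, with a 21.5 kcal/mol barrier at ωB97M-V/def2-TZVP//B3LYP-D3(BJ)/def2-SVP in the gas phase, in electronic energy with zero-point energy, above the separated molecules. Enthalpy gives a 20.8 kcal/mol barrier at ωB97M-V/def2-TZVP//B3LYP-D3(BJ)/def2-SVP in the gas phase, in enthalpy, above the separated molecules. The next quantity is the one that goes into a rate: the difference between the saddle point and the starting state at a given temperature. The harmonic treatment brings a 36.2 kcal/mol barrier at ωB97M-V/def2-TZVP//B3LYP-D3(BJ)/def2-SVP in the gas phase, in free energy (harmonic, 1 atm), above the separated molecules. The treatment of low modes after Grimme brings a 36.1 kcal/mol barrier at ωB97M-V/def2-TZVP//B3LYP-D3(BJ)/def2-SVP in the gas phase, in free energy (low modes after Grimme, 1 atm), above the separated molecules. A change of standard state then yields a 34.2 kcal/mol barrier at ωB97M-V/def2-TZVP//B3LYP-D3(BJ)/def2-SVP in the gas phase, in free energy (low modes after Grimme, 1 M), above the separated molecules.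

The count can also start elsewhere, at the complex that the two molecules form. From that minimum the step shows a 27.0 kcal/mol barrier at ωB97M-V/def2-TZVP//B3LYP-D3(BJ)/def2-SVP in the gas phase, in electronic energy, above the complex of the two partners. The same zero, with the last kind of energy, shows a 29.0 kcal/mol barrier at ωB97M-V/def2-TZVP//B3LYP-D3(BJ)/def2-SVP in the gas phase, in free energy (low modes after Grimme, 1 M), above the complex of the two partners.

Now to where the step leads. The path ends with a reaction energy of -23.2 kcal/mol at ωB97M-V/def2-TZVP//B3LYP-D3(BJ)/def2-SVP in the gas phase, in electronic energy, between the minima at the two ends of the path. The smaller basis gives a reaction energy of -15.6 kcal/mol at B3LYP-D3(BJ)/def2-SVP in the gas phase, in electronic energy, between the minima at the two ends of the path. The free molecules show a reaction energy of -30.2 kcal/mol at ωB97M-V/def2-TZVP//B3LYP-D3(BJ)/def2-SVP in the gas phase, in electronic energy, between the separate, relaxed molecules of the two sides. The blind forecast of -30.0 kcal/mol for the reaction energy in electronic energy between the separate, relaxed molecules of the two sides at ωB97M-V/def2-TZVP//B3LYP-D3(BJ)/def2-SVP in the gas phase was 0.2 kcal/mol too high, which counts as a hit.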